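How much does the barrier of this step depend on the kind of calculation, and what do I allow for on the next one of its class?

Let us begin with the groups drawn at the reacting atoms in `CC[N+:9](=[CH2:4])[O-:6].NC(=O)[CH:2]=[CH2:7]>>CC[N:9]1[CH2:4][C@@H:2](C(N)=O)[CH2:7][O:6]1`. The step drawn here, read from left to right, is a 1,3-dipolar cycloaddition of a nitrone to an alkene. The nitrone is `[CH2:4]=[N+:9]([O-:6])CC`. Its C4 is a methylene end, with two hydrogens and a double bond to N9. N9 carries the formal positive charge and an ethyl group, and it is also bonded to O6, which carries the formal negative charge. The ethyl group therefore stands next to both reacting ends of the nitrone, C4 and O6, and on neither of them. The alkene is `[CH2:7]=[CH:2]C(N)=O`. Its C7 is a methylene end, with two hydrogens and a double bond to C2. C2 bears one hydrogen and the carboxamide group, whose carbonyl carbon is joined directly to C2 and whose nitrogen bears two hydrogens. The one substituent of the alkene thus sits on a reacting carbon.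

Two bonds form. C4-C2 joins the methylene end of the nitrone to the substituted carbon of the alkene, and O6-C7 joins the nitrone oxygen to the methylene end of the alkene. C4-N9 drops to a single bond, and C2-C7 drops to a single bond. The product `CC[N:9]1[CH2:4][C@@H:2](C(N)=O)[CH2:7][O:6]1` holds a saturated ring of five atoms, closed by the two new bonds, and N9 and O6 carry no formal charge in it. N9 keeps its ethyl group, and C2, with the carboxamide group and one hydrogen, is a stereocentre drawn in one configuration.

Geometries from B3LYP-D3(BJ)/def2-SVP; on them electronic energies in the gas phase, barriers from the complex of the two partners. The two molecules first bind to a complex that lies 8.6 kcal/mol below them at B3LYP-D3(BJ)/def2-SVP; from the separated molecules the saddle point stands at 1.4 kcal/mol: the barriers here count from the complex, where the climb starts. The depth of the complex is no sharp number here: in a double-zeta basis close partners borrow each other's basis functions, and that lowers both the complex and the transition state by a few kcal/mol against the separated molecules. From B3LYP-D3(BJ)/def2-SVP to B3LYP-D3(BJ)/def2-TZVP this step's barrier goes from 10.0 kcal/mol to 12.5 kcal/mol: by +2.5 kcal/mol. For that change the class's median is +2.5 kcal/mol over 386 steps computed alike; eight of ten lie between +1.7 kcal/mol and +3.1 kcal/mol; this step lies inside that span. A next step of this class computed alike: its barrier at B3LYP-D3(BJ)/def2-SVP plus the class's median, give or take 0.8 kcal/mol, is what to expect at B3LYP-D3(BJ)/def2-TZVP: it held in eight of ten or more of these steps. For this step too the sum came within the allowance: 12.5 kcal/mol, 0.0 kcal/mol from its barrier at B3LYP-D3(BJ)/def2-TZVP; with nothing added the two barriers lie 2.5 kcal/mol apart; this step is one of the 386 steps counted.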